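A: In `O=[S:5]1(=O)[CH2:6][CH:1]=[CH:9][C@H:7]1Br>>O=[S:5]=O.Br/[CH:7]=[CH:9]\[CH:1]=[CH2:6]` the bonds to break are C6-S5 and C7-S5, and no bond forms.

B: Do both of them end at S5?

A: Yes. S5, C6, C1, C9 and C7 make up a five-membered ring in the reactant `O=[S:5]1(=O)[CH2:6][CH:1]=[CH:9][C@H:7]1Br`, and S5 holds the ring carbons C6 and C7 along with its two oxygens.

B: What leaves, then?

A: S5 leaves with its two oxygens as `O=S=O`, and the four carbons stay joined as a chain, C6, C1, C9, C7, which is the diene `C=C/C=C\Br`.

B: What becomes of the double bond in the ring?

A: C1-C9 is that double bond as drawn, and it drops to a single bond. C6-C1 rises to a double bond, and C9-C7 rises to a double bond as well.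

B: So the two carbons that lose sulfur are the ends of the diene?

A: Yes, C6 is the methylene end and C7 is the end with the bromine.

B: What does each of those carbons carry in the reactant?

A: C6 is a methylene group with two hydrogens, while C7 has one hydrogen and the bromine and is a stereocentre as drawn.

B: And in the product?

A: The stereocentre is gone: C7 is an alkene carbon, and the drawn diene has the bromine cis to C1 across C9-C7.

B: Does the bromine stay on its carbon?

A: It does: the carbon-bromine bond stands in both drawn structures, and the sulfur-oxygen bonds stand on both sides as well.

B: How high is the barrier to this step?

A: No structure was relaxed in a solvent: each number there rests on single points at the gas-phase geometries and is set against the gas phase; energies are electronic, at B3LYP-D3(BJ)/def2-SVP, the barrier counted from the minimum at the reactant end of the path; 0.5 kcal/mol or less counts as about the same. The calculation gives a barrier of 21.6 kcal/mol in the gas phase. For acetonitrile, the conductor-like model raises the barrier by 2.1 kcal/mol; SMD raises it by 2.3 kcal/mol. For toluene, the conductor-like model raises the barrier by 1.2 kcal/mol; SMD raises it by 1.2 kcal/mol. Of the two solvents in the conductor-like model, acetonitrile gives the higher barrier, by 0.9 kcal/mol.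

B: Which atoms carry the change in this step?

A: Charges are IAO charges. The labelled atoms are S5, C6, C1, C9 and C7 of the drawn ring, and at them C6-S5 and C7-S5 break, C6-C1 rises to a double bond, C9-C7 rises to a double bond and C1-C9 drops to a single bond. Signs aside, the labelled atoms bear 0.59 e less charge at the transition state than at the reactant end of the path. Of every 100 steps computed alike whose labelled atoms bear over 0.10 e less charge, signs aside, at the transition state, acetonitrile in the conductor-like model lowers the barrier in 31, leaves it about the same in 35 and raises it in 34: this step is one of the 34 with the higher barrier; in SMD acetonitrile raises this step's barrier. With the geometries unchanged, a better level, ωB97M-V/def2-TZVP, gives this step a gas-phase barrier of 36.2 kcal/mol.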